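A: Two paths leave one four-membered ring, and they break and remake the very same bonds. What differs is the alkene that comes out: one path goes to the E-alkene, the other to the Z-alkene.

B: Write the two steps out.

A: On the E-alkene path the step runs `COC[C@@:6]1(C)[C:1](=O)[CH:5]=[C:9]1C>>COC/[C:6](C)=[C:9](\C)[CH:5]=[C:1]=O`. On the Z-alkene path it runs `COC[C@:6]1(C)[C:1](=O)[CH:5]=[C:9]1C>>COC/[C:6](C)=[C:9](/C)[CH:5]=[C:1]=O`. The two drawings of the starting ring are mirror images, but either enantiomer can take either path.

B: Read me the bonds.

A: C6 is the ring carbon with the methyl and the methoxymethyl group, and C1 is the carbonyl carbon beside it. C9 carries the other methyl and shares the ring double bond with C5. C1-C6 breaks. C1-C5 rises to a double bond, and the carbonyl carbon becomes the centre of a ketene. C9-C6 rises to a double bond. C5-C9 drops to a single bond.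

B: So the alkene of the product is C9-C6, and the two paths part company in the arrangement about it.

A: Yes. The E-alkene path ends in `COC/C(C)=C(\C)C=C=O`, the Z-alkene path in `COC/C(C)=C(/C)C=C=O`.

B: Then three questions are open. How far has the breaking bond come at each transition state, how high is each barrier, and which path has the lower one?

A: Take C1-C6. By bond order is meant the Wiberg bond order in the IAO basis, at B3LYP-D3(BJ)/def2-SVP. On the E-alkene path, C1-C6 has made 61% of its change in bond order at the E-alkene transition state. On the Z-alkene path, C1-C6 has made 59% of its change in bond order at the Z-alkene transition state.

B: And the heights?

A: What follows is electronic energy at ωB97M-V/def2-TZVP on geometries from B3LYP-D3(BJ)/def2-SVP in the gas phase wherever nothing else is named, with each barrier counted from the reactant at its lowest located minimum. Setting the two paths side by side, going from the Z-alkene path to the E-alkene path raises the barrier in electronic energy above the reactant at its lowest located minimum at ωB97M-V/def2-TZVP//B3LYP-D3(BJ)/def2-SVP in the gas phase by 2.4 kcal/mol, from 30.3 kcal/mol to 32.7 kcal/mol. The Z-alkene path is favoured over the E-alkene path, of the paths computed.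

B: What sets the two transition states apart? Begin with the breaking bond.

A: Placed next to each other, the share of its change in bond order that C1-C6 has made at the Z-alkene transition state, 59%, and that at the E-alkene transition state, 61%, are about the same.

B: Where does each saddle point stand along its path?

A: The Z-alkene transition state is central, and the E-alkene transition state is late.

B: What about the two ends of each step, the ring and the open chain?

A: For those, the reaction energy in electronic energy between the separate, relaxed molecules of the two sides at ωB97M-V/def2-TZVP//B3LYP-D3(BJ)/def2-SVP in the gas phase on the Z-alkene path, 4.8 kcal/mol, and that on the E-alkene path, 3.9 kcal/mol, are about the same.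

B: One last pair of barriers, then: what do the geometry optimisations themselves give?

A: The barrier in electronic energy above the reactant at its lowest located minimum at B3LYP-D3(BJ)/def2-SVP in the gas phase on the Z-alkene path, 27.5 kcal/mol, is lower than that on the E-alkene path, 29.0 kcal/mol.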